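Let us put the bonds on the board: `COC(=O)[C:4](/[CH:8]=[CH:7]/C1OCCO1)=[N+:5]=[N-:1]>>COC(=O)[C:4]1=[CH:8][C@H:7](C2OCCO2)[N:1]=[N:5]1`. The diazo carbon C4 carries the ester group and the vinyl chain. C7, at the other end of that chain, carries the dioxolane ring, and N1 is the terminal nitrogen. C7-N1 forms, joining that terminal nitrogen to the end of the chain. In the same step, C8-C4 rises to a double bond, and C7-C8 and C4-N5 each drop to a single bond. The drawn product has a new ring of five members, two of them nitrogen atoms, and the ester group stays on that ring.

As drawn, from left to right, this step is a 1,5-electrocyclisation of a vinyldiazo compound to a 3H-pyrazole.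

So what do we write down as the barrier of this one saddle point? Which kind of energy do we quote? Which method do we trust it to? Does a surrounding medium enter? We take these one at a time.

Unless something else is named, an energy here is an electronic energy at ωB97M-V/def2-TZVP on geometries from B3LYP-D3(BJ)/def2-SVP in the gas phase, and a barrier is counted from the minimum at the reactant end of the path. For our step the calculation gives a 29.9 kcal/mol barrier in electronic energy above the minimum at the reactant end of the path at ωB97M-V/def2-TZVP//B3LYP-D3(BJ)/def2-SVP in the gas phase.

Now we walk up the kinds of energy, one rung at a time, with the saddle point untouched. The next rung gives a 28.8 kcal/mol barrier in electronic energy with zero-point energy above the minimum at the reactant end of the path at ωB97M-V/def2-TZVP//B3LYP-D3(BJ)/def2-SVP in the gas phase. Back on the method that made the geometries, going from electronic energy to electronic energy with zero-point energy at B3LYP-D3(BJ)/def2-SVP in the gas phase lowers the barrier, counted from the minimum at the reactant end of the path, by 1.1 kcal/mol.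

The enthalpy of activation is the heat content of the saddle point minus that of the starting minimum, with zero-point and thermal energy included. Our step has a 28.3 kcal/mol barrier in enthalpy above the minimum at the reactant end of the path at ωB97M-V/def2-TZVP//B3LYP-D3(BJ)/def2-SVP in the gas phase. Back on the geometry method once again, going from electronic energy to enthalpy at B3LYP-D3(BJ)/def2-SVP in the gas phase lowers the barrier, counted from the minimum at the reactant end of the path, by 1.7 kcal/mol.

Free energy is the next rung, and our step shows a 29.3 kcal/mol barrier in free energy (harmonic, 1 atm) above the minimum at the reactant end of the path at ωB97M-V/def2-TZVP//B3LYP-D3(BJ)/def2-SVP in the gas phase. Treating the soft vibrations another way gives a 29.4 kcal/mol barrier in free energy (low modes after Grimme, 1 atm) above the minimum at the reactant end of the path at ωB97M-V/def2-TZVP//B3LYP-D3(BJ)/def2-SVP in the gas phase. Changing the standard state brings us to a 29.3 kcal/mol barrier in free energy (harmonic, 1 M) above the minimum at the reactant end of the path at ωB97M-V/def2-TZVP//B3LYP-D3(BJ)/def2-SVP in the gas phase. With both changes in place we write a 29.4 kcal/mol barrier in free energy (low modes after Grimme, 1 M) above the minimum at the reactant end of the path at ωB97M-V/def2-TZVP//B3LYP-D3(BJ)/def2-SVP in the gas phase.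

Next we hold the geometries fixed and swap only the method behind the energy. With the saddle point and the minima on both sides kept as optimised at B3LYP-D3(BJ)/def2-SVP, the barrier in electronic energy above the minimum at the reactant end of the path in the gas phase comes to 29.8 kcal/mol at B3LYP-D3(BJ)/def2-SVP, 30.7 kcal/mol at ωB97X-D/6-311+G(d,p), 31.4 kcal/mol at ωB97X-D/def2-TZVP and 29.9 kcal/mol at ωB97M-V/def2-TZVP. Measured against the geometry's own method, in electronic energy in the gas phase, the change from B3LYP-D3(BJ)/def2-SVP to ωB97X-D/6-311+G(d,p)//B3LYP-D3(BJ)/def2-SVP moves the barrier, counted from the minimum at the reactant end of the path, by 0.9 kcal/mol, which counts as about the same. Staying with that functional and turning to the other basis set, in electronic energy in the gas phase, the change from B3LYP-D3(BJ)/def2-SVP to ωB97X-D/def2-TZVP//B3LYP-D3(BJ)/def2-SVP raises the barrier, counted from the minimum at the reactant end of the path, by 1.6 kcal/mol.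

Last we wrap the molecule in a continuum and ask what happens to the climb. Here going from the gas phase to a conductor-like polarizable continuum model of acetonitrile at B3LYP-D3(BJ)/def2-SVP, in electronic energy, moves the barrier, counted from the minimum at the reactant end of the path, by 0.7 kcal/mol, which counts as about the same, while going from the gas phase to the SMD (solvation model based on density) continuum model of acetonitrile at B3LYP-D3(BJ)/def2-SVP, in electronic energy, lowers the barrier, counted from the minimum at the reactant end of the path, by 1.4 kcal/mol. Then, for the second medium, going from the gas phase to a conductor-like polarizable continuum model of toluene at B3LYP-D3(BJ)/def2-SVP, in electronic energy, moves the barrier, counted from the minimum at the reactant end of the path, by 0.4 kcal/mol, which counts as about the same, and going from the gas phase to the SMD (solvation model based on density) continuum model of toluene at B3LYP-D3(BJ)/def2-SVP, in electronic energy, moves the barrier, counted from the minimum at the reactant end of the path, by 0.8 kcal/mol, which counts as about the same.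

Where does the step lead? The step has a reaction energy of 1.5 kcal/mol in electronic energy between the minima at the two ends of the path at B3LYP-D3(BJ)/def2-SVP in the gas phase. It also has a reaction energy of -6.2 kcal/mol in electronic energy between the minima at the two ends of the path at ωB97M-V/def2-TZVP//B3LYP-D3(BJ)/def2-SVP in the gas phase.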